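`C[C:6](C)=[S+:1][O-:9].C[C:3]#[C:8]Br>>C[C:6]1(C)[S:1][O:9][C:8](Br)=[C:3]1C`

`N#CC[C:6](CC#N)=[S+:1][O-:9].C[C:3]#[C:8]Br>>C[C:3]1=[C:8](Br)[O:9][S:1][C:6]1(CC#N)CC#N`

The two reactions drawn here belong to one class: read from left to right, each is a 1,3-dipolar cycloaddition of a sulfine (a thiocarbonyl oxide) to an alkyne.

What stays the same in both reactions is the alkyne and the reacting core of the sulfine. The alkyne carries a methyl group on C3 and bromine on C8. The sulfine has C6 doubly bonded to S1, and S1 bonded to O9, with a formal positive charge on S1 and a formal negative charge on O9. In the methyl member and the cyanomethyl member alike, two bonds form: C6-C3, joining the sulfine carbon to the methyl-bearing alkyne carbon, and O9-C8, joining the oxygen to the bromine-bearing alkyne carbon. No bond breaks as drawn. C6-S1 drops to a single bond, and C3-C8, a triple bond in the alkyne, is a double bond in the product. The one change lies on C6. In the methyl member C6 carries two methyl groups; in the cyanomethyl member it carries two cyanomethyl groups, each a methylene carbon bearing a cyano group. The varied group thus sits directly on an atom that is one end of the new bond C6-C3. Each product is a neutral ring of five atoms, C6, S1, O9, C8 and C3, with the varied groups still on C6.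

Electronic energy and the level B3LYP-D3(BJ)/def2-SVP hold for every barrier here; gaps of 1.0 kcal/mol or less are left uncalled; no structure is optimised anew in the solvent model: the geometries are the gas-phase ones; for either member a barrier is the height above the separated molecules.

The barriers in the gas phase are 16.9 kcal/mol for the methyl member and 15.4 kcal/mol for the cyanomethyl member: the two lie 1.5 kcal/mol apart, and the cyanomethyl member has the lower barrier.

In a conductor-like polarizable continuum model of toluene the calculation gives 18.1 kcal/mol for the methyl member and 17.1 kcal/mol for the cyanomethyl member, a gap of 1.0 kcal/mol: too close to call.

The barriers move by +1.2 kcal/mol for the methyl member and by +1.7 kcal/mol for the cyanomethyl member between the gas phase and the conductor-like model of toluene; with its sign, as the cyanomethyl member's barrier less the methyl member's, the gap reads -1.5 kcal/mol and then -1.0 kcal/mol: a move of 0.5 kcal/mol.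

Across 562 counted pairs of 457 reactions in this class, the median size of a barrier's move is 1.6 kcal/mol, that of a gap's move 0.2 kcal/mol; 0.5 kcal/mol or less holds for eight of ten gaps; counted over the 276 pairs whose gap is called in the gas phase: the same order in the conductor-like model of toluene in 243, the other order in none, too close to call in 33; this pair is among those counted.

If a further pair of this class is in question, the gap in the gas phase carries over to the conductor-like model of toluene as it is, within 0.5 kcal/mol in eight cases of ten; the barriers themselves move at least twice as far: 1.6 kcal/mol in the median against 0.2 kcal/mol; these numbers are on the change of medium alone, not on how true the continuum model is.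

This pair's gap moves by 0.5 kcal/mol, within the 0.5 kcal/mol that eight of ten keep; and the order that is called in the gas phase cannot be called in the conductor-like model of toluene.

How often such an estimate holds was counted on some computed cases of the class; for further cases it may hold less often.

Oxidised sulfur needs a larger basis than def2-SVP. On the same geometries the more reliable ωB97M-V/def2-TZVP gives gas-phase barriers of 26.4 kcal/mol for the methyl member and 25.6 kcal/mol for the cyanomethyl member.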